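`O=[S:7]1(=O)[CH2:4][CH:9]=[CH:3][C@H:1]1c1ccc(Br)cc1>>O=[S:7]=O.Brc1ccc(/[CH:1]=[CH:3]/[CH:9]=[CH2:4])cc1`

`O=[S:7]1(=O)[CH2:4][CH:9]=[CH:3][C@H:1]1c1c(F)c(F)c(F)c(F)c1F>>O=[S:7]=O.Fc1c(F)c(F)c(/[CH:1]=[CH:3]/[CH:9]=[CH2:4])c(F)c1F`

The two reactions drawn here belong to one class: read from left to right, each is a cheletropic loss of sulfur dioxide from a 3-sulfolene to a diene.

The one change between the two structures is the aryl group on C1: the 4-bromophenyl member carries a benzene ring with a bromine para to C1, and the pentafluorophenyl member carries a benzene ring with fluorine on all five remaining ring carbons. Everything else in the two drawings is the same. Each starting molecule is a five-membered ring of one sulfur and four carbons. In it, S7 bears two oxygens and is bonded to C1 and to C4; C4 is a ring methylene, C9 and C3 share the ring double bond, and C1 bears one hydrogen along with the aryl group. In both reactions two bonds break, C4-S7 and C1-S7, which frees S7 with its two oxygens. No new bond joins atoms that were apart. The carbon chain stays in one piece, and its bonds are redrawn: C4-C9 rises to a double bond, C3-C1 rises to a double bond, and C9-C3 drops to a single bond. The changed group stands directly on C1, a carbon that gives up its bond to sulfur; C4, at the other end of the chain, carries hydrogens alone. The products are sulfur dioxide, the same in both reactions, and an open-chain diene of C1, C3, C9 and C4, with C4 as its terminal methylene and the aryl group still on C1.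

No lower barrier is named where the two lie within 1.0 kcal/mol; either member's barrier starts from the reactant at its lowest located minimum; each structure is the one optimised at B3LYP-D3(BJ)/def2-SVP, whatever the level of its energy; every barrier below is an electronic energy in the gas phase.

The barriers at B3LYP-D3(BJ)/def2-SVP are 15.7 kcal/mol for the 4-bromophenyl member and 16.8 kcal/mol for the pentafluorophenyl member; between the two lies a gap of 1.1 kcal/mol, the 4-bromophenyl member being the lower.

For the 4-bromophenyl member the barrier at B3LYP-D3(BJ)/def2-TZVP is 19.6 kcal/mol, for the pentafluorophenyl member it is 20.3 kcal/mol; the gap, 0.7 kcal/mol, is too close to call.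

From B3LYP-D3(BJ)/def2-SVP to B3LYP-D3(BJ)/def2-TZVP the 4-bromophenyl member's barrier moves by +3.9 kcal/mol and the pentafluorophenyl member's by +3.5 kcal/mol; the gap, the pentafluorophenyl member's barrier less the 4-bromophenyl member's, goes from +1.1 kcal/mol to +0.7 kcal/mol: a move of 0.4 kcal/mol.

Over 438 counted pairs, made of 294 reactions of this class, barriers move by 4.9 kcal/mol in the median, gaps by 0.5 kcal/mol, each taken without its sign; in eight of ten pairs the gap moves by 1.2 kcal/mol at most; where the gap is called at B3LYP-D3(BJ)/def2-SVP, in 266 pairs, the order holds at B3LYP-D3(BJ)/def2-TZVP in 223, turns in none and is too close to call in 43; this pair is one of those counted.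

For a further pair of this class, what the gap is at B3LYP-D3(BJ)/def2-SVP serves as the estimate at B3LYP-D3(BJ)/def2-TZVP, and eight of ten stay within 1.2 kcal/mol of that; a barrier by itself moves by 4.9 kcal/mol in the median, at least twice as far as a gap (0.5 kcal/mol); the 1.2 kcal/mol comes from the spread of the gaps' moves and says nothing of the error of either level.

The gap of this pair moves by 0.4 kcal/mol, which lies within the 1.2 kcal/mol that covers eight cases of ten; and the order that is called at B3LYP-D3(BJ)/def2-SVP cannot be called at B3LYP-D3(BJ)/def2-TZVP.

How often such an estimate holds was counted on some computed cases of the class; for further cases it may hold less often.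

Outside that comparison, on the same geometries, the more reliable ωB97M-V/def2-TZVP gives barriers of 29.4 kcal/mol for the 4-bromophenyl member and 30.4 kcal/mol for the pentafluorophenyl member.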